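`c1coc([C:2](COC/[CH:3]=[CH:1]/[CH:4]=[CH2:5])=[CH2:6])c1`

C2 carries a furan ring and the methylene carbon C6. C2 is linked to C3 through a methylene, an ether oxygen and a second methylene. C3 starts a conjugated run of four carbons, C3, C1, C4 and C5. The step as drawn is `c1coc([C:2](COC/[CH:3]=[CH:1]/[CH:4]=[CH2:5])=[CH2:6])c1>>c1coc([C@@:2]23COC[C@@H:3]2[CH:1]=[CH:4][CH2:5][CH2:6]3)c1`. As drawn, from left to right, this step is an intramolecular Diels-Alder reaction. The bonds C5-C6 and C3-C2 form. The path taken here has a cis ring fusion at the saddle point.

The forecaster reasoned that the diene was terminal and unactivated and that the dienophile carried no electron-withdrawing group. The forecaster argued that the tether would hold the two ends near each other, but that it would also force a bent transition state. The quaternary centre forming at C2 should add to the cost. For the overall change, the forecaster reasoned that turning two pi bonds into two sigma bonds would be strongly exothermic, and it expected the quaternary centre and the lost conjugation between furan and alkene to claw some of that back.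

For the numbers, energies are given in electronic energy at ωB97M-V/def2-TZVP//B3LYP-D3(BJ)/def2-SVP in the gas phase, unless something else is named, and a barrier is counted from the reactant at its lowest located minimum. The calculation finds a barrier in electronic energy above the reactant at its lowest located minimum at ωB97M-V/def2-TZVP//B3LYP-D3(BJ)/def2-SVP in the gas phase that comes to 25.6 kcal/mol. The blind forecast of 28.0 kcal/mol for the barrier in electronic energy above the reactant at its lowest located minimum at ωB97M-V/def2-TZVP//B3LYP-D3(BJ)/def2-SVP in the gas phase was 2.4 kcal/mol too high. With zero-point energy, the step has a barrier in electronic energy with zero-point energy above the reactant at its lowest located minimum at ωB97M-V/def2-TZVP//B3LYP-D3(BJ)/def2-SVP in the gas phase that comes to 26.2 kcal/mol. Enthalpy yields a barrier in enthalpy above the reactant at its lowest located minimum at ωB97M-V/def2-TZVP//B3LYP-D3(BJ)/def2-SVP in the gas phase that comes to 24.9 kcal/mol. The harmonic free energy gives a barrier in free energy (harmonic, 1 atm) above the reactant at its lowest located minimum at ωB97M-V/def2-TZVP//B3LYP-D3(BJ)/def2-SVP in the gas phase that comes to 29.4 kcal/mol. In the treatment of low modes after Grimme, the entropy of each vibration lies between that of a harmonic oscillator and that of a free rotor, the softer the vibration the closer to the rotor, while zero-point energy and enthalpy stay harmonic. That treatment leads to a barrier in free energy (low modes after Grimme, 1 atm) above the reactant at its lowest located minimum at ωB97M-V/def2-TZVP//B3LYP-D3(BJ)/def2-SVP in the gas phase that comes to 28.2 kcal/mol. On the standard state, the harmonic treatment shows a barrier in free energy (harmonic, 1 M) above the reactant at its lowest located minimum at ωB97M-V/def2-TZVP//B3LYP-D3(BJ)/def2-SVP in the gas phase that comes to 29.4 kcal/mol.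

The structures can stay while the method changes: keeping the structures of the saddle point and of the minima on both sides as B3LYP-D3(BJ)/def2-SVP gave them, the barrier in electronic energy above the reactant at its lowest located minimum in the gas phase is 19.9 kcal/mol at B3LYP-D3(BJ)/def2-SVP, 26.0 kcal/mol at B3LYP/6-31G(d), 22.8 kcal/mol at B3LYP-D3(BJ)/def2-TZVP, 25.7 kcal/mol at ωB97X-D/6-311+G(d,p) and 25.6 kcal/mol at ωB97M-V/def2-TZVP.

Solvent comes last. Going from the gas phase to a conductor-like polarizable continuum model of acetonitrile at B3LYP-D3(BJ)/def2-SVP, in electronic energy, moves the barrier, counted from the reactant at its lowest located minimum, by 0.4 kcal/mol, which counts as about the same.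

The step ends in a -40.1 kcal/mol reaction energy in electronic energy between the minima at the two ends of the path at ωB97M-V/def2-TZVP//B3LYP-D3(BJ)/def2-SVP in the gas phase. The blind forecast of -36.0 kcal/mol for the reaction energy in electronic energy between the separate, relaxed molecules of the two sides at ωB97M-V/def2-TZVP//B3LYP-D3(BJ)/def2-SVP in the gas phase was 0.6 kcal/mol too high, which counts as a hit.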